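Which bonds, named by their atom labels, have to be made and broken in `[CH:7]#[N+:9][CH2-:1].C/[N:2]=[CH:5]/CC(F)F>>C[N:2]1[CH2:1][N:9]=[CH:7][C@H:5]1CC(F)F`? The step drawn here, read from left to right, is a 1,3-dipolar cycloaddition of a nitrile ylide to an imine. You make two new bonds: C7-C5 and C1-N2. And what is lost? C5-N2 drops to a single bond, and the triple bond of the ylide is drawn as a double bond in the product. Now take the two molecules in turn. In the nitrile ylide `[CH:7]#[N+:9][CH2-:1]`, you see N9 with a positive formal charge, linking C7 and C1. C7 carries one hydrogen and the triple bond to N9, and C1 is a methylene end with a negative formal charge. In the imine `C/[N:2]=[CH:5]/CC(F)F`, N2 carries a methyl group. C5 carries one hydrogen and a methylene group that leads on to a carbon bearing two fluorine atoms. What do you find new in the product `C[N:2]1[CH2:1][N:9]=[CH:7][C@H:5]1CC(F)F`? A ring of five atoms, closed by the two new bonds. N9 and C1 carry no formal charge there, and C5 is a stereocentre.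

Electronic energies in the gas phase, barriers from the separated molecules; both levels on geometries from B3LYP-D3(BJ)/def2-SVP. Between M06-2X/def2-TZVP and ωB97M-V/def2-TZVP this step's barrier moves by -0.5 kcal/mol: from 6.0 kcal/mol to 5.5 kcal/mol. The class's own record, 30 steps computed alike: a median move of -0.4 kcal/mol, eight of ten from -0.7 kcal/mol to -0.1 kcal/mol: this step lies inside that span. A next step of this class computed alike: its barrier at M06-2X/def2-TZVP plus the class's median, give or take 0.3 kcal/mol, is what to expect at ωB97M-V/def2-TZVP: it held in eight of ten or more of these steps. This step's own two misses: 0.5 kcal/mol with nothing added, 0.1 kcal/mol with the median added (5.6 kcal/mol against 5.5 kcal/mol); the second is within the allowance. This step is one of the 30 steps counted.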